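`C[C@:4](c1ccco1)([CH2:9][CH:8]=[CH2:1])[CH:6]=[CH2:2]`

Six carbon atoms carry every change of bonding in this step, and at the saddle point they form a ring of six atoms with a boat shape. Going round that ring, the atoms are C1, C8, C9, C4, C6 and C2. In the reactant `C[C@:4](c1ccco1)([CH2:9][CH:8]=[CH2:1])[CH:6]=[CH2:2]` the quaternary carbon C4 bears a methyl group, a furyl ring, a vinyl group made of C6 and C2, and an allyl group made of C9, C8 and C1. The two terminal methylene carbons, C1 and C2, are unbonded in the reactant and lie at the open ends of the chain of six. In the step C1-C2 forms and C9-C4 breaks. Around them the double bonds shift: C8-C9 rises to a double bond, C4-C6 rises to a double bond, C1-C8 drops to a single bond, and C6-C2 drops to a single bond. The product `C/[C:4](c1ccco1)=[CH:6]/[CH2:2][CH2:1][CH:8]=[CH2:9]` is again a chain with two double bonds, one of them now at C4, which keeps its methyl group and its furyl ring.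

How high is the saddle point above the reactant? From which minimum is that height counted? What do other levels of theory give on the same geometries?

An energy needs a convention, and in what follows energies are given in electronic energy at ωB97M-V/def2-TZVP//B3LYP-D3(BJ)/def2-SVP in the gas phase, unless something else is named, and a barrier is counted from the reactant at its lowest located minimum. Counted in this way, the boat saddle point stands behind a 45.0 kcal/mol barrier in electronic energy above the reactant at its lowest located minimum at ωB97M-V/def2-TZVP//B3LYP-D3(BJ)/def2-SVP in the gas phase. A second starting point is the minimum in which the path itself ends on the reactant side, and from it the calculation finds a 43.3 kcal/mol barrier in electronic energy above the minimum at the reactant end of the path at ωB97M-V/def2-TZVP//B3LYP-D3(BJ)/def2-SVP in the gas phase.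

The level of theory is varied next, with the structures kept fixed: on the geometries optimised at B3LYP-D3(BJ)/def2-SVP, the saddle point's and those of the minima on both sides, the barrier in electronic energy above the reactant at its lowest located minimum in the gas phase comes to 33.9 kcal/mol at B3LYP-D3(BJ)/def2-SVP, 36.5 kcal/mol at B3LYP/6-31G(d), 44.5 kcal/mol at ωB97X-D/def2-SVP, 44.1 kcal/mol at ωB97X-D/def2-TZVP and 45.0 kcal/mol at ωB97M-V/def2-TZVP. The shifts come one at a time. For the first change of level, going from B3LYP-D3(BJ)/def2-SVP to B3LYP/6-31G(d)//B3LYP-D3(BJ)/def2-SVP, in electronic energy in the gas phase, raises the barrier, counted from the reactant at its lowest located minimum, by 2.6 kcal/mol. With another functional, going from B3LYP-D3(BJ)/def2-SVP to ωB97X-D/def2-SVP//B3LYP-D3(BJ)/def2-SVP, in electronic energy in the gas phase, raises the barrier, counted from the reactant at its lowest located minimum, by 10.6 kcal/mol. Finally, going from B3LYP-D3(BJ)/def2-SVP to ωB97X-D/def2-TZVP//B3LYP-D3(BJ)/def2-SVP, in electronic energy in the gas phase, raises the barrier, counted from the reactant at its lowest located minimum, by 10.2 kcal/mol.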